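What do the drawn structures alone tell us? The reactant `N[CH:2]1[CH2:9][O:7][CH:3]1O` is a ring of four atoms: C2, C9, O7 and C3. C2 bears an amino group, and C3 bears a hydroxyl group while also being bonded to the ring oxygen O7. C9 is a plain methylene carbon between C2 and O7. The products are `N/[CH:2]=[CH:3]\O` and `[O:7]=[CH2:9]`. To get there, C2-C9 breaks and C3-O7 breaks. C3-C2 rises to a double bond, and C9-O7 rises to a double bond.

What would somebody say who saw nothing but these drawings? The forecaster reasoned that a four-centre fragmentation with both bonds giving way evenly should be disfavoured by its orbitals. The substituents would then decide which bond loosens. The forecaster argued that stretching C3-O7 would put positive character on C3, where the lone pair of the hydroxyl oxygen could support it. It reasoned that O7 would then push its electrons toward C9 and expel C2. Cleaving C2-C9 at the outset was expected to leave negative character on an unsupported methylene carbon. The forecaster concluded that C3-O7 would change before C2-C9, and that the second cleavage would come beyond the summit as a separate phase, giving two stages. The barrier was expected to lie under that of an unsubstituted ring of this kind, since the forecaster thought both groups would support the opened, polarised arrangement. With one bond gone and the other only starting, the forecaster judged that the transition state would be central.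

Before any of this is tested, two conventions have to be fixed. For the energies, the level is B3LYP-D3(BJ)/def2-SVP in the gas phase and the energies are given in electronic energy, unless something else is named; a barrier is counted from the minimum at the reactant end of the path. For the bonds, by bond order is meant the Wiberg bond order in the IAO basis.

Where is the summit of the path? In the calculation, the transition state lies at 48% of the stretch of the path in which the bonds change. What have the two ring bonds come to at that place, and what does it cost? The optimised path shows that at 48% of the stretch of the path in which the bonds change the electronic energy at B3LYP-D3(BJ)/def2-SVP in the gas phase is 58.5 kcal/mol above the minimum at the reactant end of the path, with C2-C9 at 1.77 Å (bond order 0.62), C3-O7 at 2.25 Å (0.23). On the placement of the summit: the blind forecast that the transition state would be central holds: judged by how far the bond changes have come, the transition state is central.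

How high is the climb, stated as a barrier? The path's own level yields a 58.5 kcal/mol barrier in electronic energy above the minimum at the reactant end of the path at B3LYP-D3(BJ)/def2-SVP in the gas phase. A second energy on the same geometry comes out as a 60.1 kcal/mol barrier in electronic energy above the minimum at the reactant end of the path at ωB97M-V/def2-TZVP//B3LYP-D3(BJ)/def2-SVP in the gas phase. The blind forecast of 42.0 kcal/mol for the barrier in electronic energy above the minimum at the reactant end of the path at B3LYP-D3(BJ)/def2-SVP in the gas phase lies 16.5 kcal/mol under the calculated value.

What remains to be known is where each cleavage has its midpoint. For the carbon-oxygen bond, C3-O7 reaches half of its change at 37% of the stretch of the path in which the bonds change. For the carbon-carbon bond, C2-C9 reaches half of its change at 53% of that stretch. As to the sequence, the blind forecast that C3-O7 would change before C2-C9 along the path has the numbers leaning in its favour: they put C3-O7 ahead, though not by enough on every measure for a firm call.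

Is there a break in the profile between the two cleavages? Concerning the profile's form, the forecast that the path would run in two stages does not hold: the path runs in one stage.

What is left of the ring at the product end, where the two fragments part? There, at 98% of the stretch of the path in which the bonds change the electronic energy at B3LYP-D3(BJ)/def2-SVP in the gas phase is 22.8 kcal/mol above the minimum at the reactant end of the path, with C2-C9 at 2.41 Å (bond order 0.08), C3-O7 at 2.71 Å (0.02).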